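The case is best read from its drawing, `CC(=O)[N-:9]/[N+:5](C)=[N:2]/C.CS[C:4]#[C:8]C>>CS[C:4]1=[C:8](C)[N:2](C)[N:5](C)[N:9]1C(C)=O`. N9 carries the acetyl group, attached through the carbonyl carbon, and the formal negative charge. N5, in the middle of the nitrogen chain, carries a methyl group and the formal positive charge. N2, at the other end of the chain, carries a methyl group and is joined to N5 by a double bond. In the alkyne, C4 bears the methylthio group and C8 a methyl group. As drawn, from left to right, this step is a 1,3-dipolar cycloaddition of an azimine to an alkyne.

The chain of N9, N5 and N2 is the three-atom unit, and C4 and C8 are the two-atom unit. Each new bond pairs one end of the chain with one alkyne carbon, as N2-C8 and N9-C4 form. This places the acetyl-bearing N9 on the sulfur-bearing C4, and it joins N2 and C8, each with its methyl group. N2-N5 drops to a single bond. C4 and C8, joined by a triple bond in the alkyne, are joined by a double bond in the drawn product. The product as drawn, `CS[C:4]1=[C:8](C)[N:2](C)[N:5](C)[N:9]1C(C)=O`, holds a five-membered ring. The formal charges on N5 and N9 are absent from it.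

What the drawing leaves open is the energy along the path and the place of the transition state on it. In what comes, energies are given in electronic energy at B3LYP-D3(BJ)/def2-SVP in the gas phase, unless something else is named, and a barrier is counted from the complex of the two partners, and the bond orders are of Wiberg's kind, in the IAO basis.

The atoms to watch are N2 with C8 and N9 with C4: at 25% of the stretch of the path in which the bonds change the electronic energy at B3LYP-D3(BJ)/def2-SVP in the gas phase is 17.4 kcal/mol above the complex of the two partners, with N2-C8 at 2.37 Å (bond order 0.15), N9-C4 at 2.43 Å (0.13).

How high does the path reach above the complex? The calculation gives a barrier in electronic energy above the complex of the two partners at B3LYP-D3(BJ)/def2-SVP in the gas phase that comes to 20.2 kcal/mol. Beside it stands a barrier in electronic energy above the complex of the two partners at ωB97M-V/def2-TZVP//B3LYP-D3(BJ)/def2-SVP in the gas phase that comes to 25.2 kcal/mol.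

Where on the path does the transition state lie? The transition state lies at 45% of the stretch of the path in which the bonds change. What separates N2 from C8 and N9 from C4 there? In the optimised path, at 45% of the stretch of the path in which the bonds change the electronic energy at B3LYP-D3(BJ)/def2-SVP in the gas phase is 20.2 kcal/mol above the complex of the two partners, with N2-C8 at 2.08 Å (bond order 0.37), N9-C4 at 2.24 Å (0.27). As for its place in the reaction, judged by how far the bond changes have come, the transition state is early. Read along the path, along the path the bonds change in one stage.

What lengths do N2-C8 and N9-C4 reach beyond the barrier? Computed, at 99% of the stretch of the path in which the bonds change the electronic energy at B3LYP-D3(BJ)/def2-SVP in the gas phase is 19.5 kcal/mol below the complex of the two partners, with N2-C8 at 1.44 Å (bond order 1.05), N9-C4 at 1.63 Å (0.90). At 99% of that stretch the path is not yet at its end: the energy there lies 32.5 kcal/mol above the minimum at the product end of the path. In the calculation the step has a reaction energy of -52.0 kcal/mol in electronic energy between the minima at the two ends of the path at B3LYP-D3(BJ)/def2-SVP in the gas phase.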